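The question is which bonds change in the step `C/[N:9]=[CH:1]/[CH:8]=[CH:4]\[O:6][C:3](=O)c1ccc(Cl)cc1>>C[N:9](/[CH:1]=[CH:8]\[CH:4]=[O:6])[C:3](=O)c1ccc(Cl)cc1`, and how high its barrier stands in two kinds of calculation. The bond to be made is N9-C3, and the bond to be broken is O6-C3. The step drawn here, read from left to right, is a 1,5-shift of an acyl group from oxygen to nitrogen. The reactant is an open chain of five atoms, N9, C1, C8, C4 and O6, with an acyl group on its oxygen end. N9 bears a methyl group and is doubly bonded to C1. C1 bears one hydrogen and is singly bonded to C8. C8 and C4 each bear one hydrogen and are joined by a double bond, drawn cis, with C1 and O6 on the same side. C4 is singly bonded to O6, and O6 is singly bonded to C3. C3 is the carbonyl carbon of an ester: it bears a doubly bonded oxygen and a benzene ring with a chlorine para to C3. The reactant is thus an imine at N9 and an enol ester at O6, and N9 and O6 stand at opposite ends of the chain. In the same step, N9-C1 drops to a single bond, C1-C8 rises to a double bond, C8-C4 drops to a single bond, and C4-O6 rises to a double bond. The methyl group and the chlorophenyl ring have no bond that changes. New in the product are the amide at N9, which now bears the methyl group, C1 and C3, and the aldehyde at C4, with O6 as its oxygen. The double bond between C1 and C8 is drawn cis, with N9 and C4 on the same side. On geometries from B3LYP-D3(BJ)/def2-SVP throughout: electronic energies in the gas phase, with barriers from the reactant at its lowest located minimum. The barrier of this step: 12.8 kcal/mol at B3LYP-D3(BJ)/def2-SVP; 14.3 kcal/mol at ωB97M-V/def2-TZVP; the move, +1.5 kcal/mol. Its class, 96 steps computed alike, has a median of +2.3 kcal/mol for that change, with eight of ten from +1.2 kcal/mol to +3.1 kcal/mol: this step lies inside that span. Add the class's median to a barrier at B3LYP-D3(BJ)/def2-SVP: in eight of ten or more of these steps the sum lay within 1.1 kcal/mol of the barrier at ωB97M-V/def2-TZVP; on a next step of the class allow for as much. For this step the sum is 15.1 kcal/mol and the barrier at ωB97M-V/def2-TZVP 14.3 kcal/mol: 0.8 kcal/mol apart, within the allowance; without the median added the miss is 1.5 kcal/mol; this step is itself among the 96 steps counted.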